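In `CC(=O)[N-:8][N+:6](C)=[CH2:3].CS[C:2]#[CH:9]>>CS[C:2]1=[CH:9][CH2:3][N:6](C)[N:8]1C(C)=O`, the left-hand side holds two molecules, and the groups at their reacting atoms can be read off directly. In `[CH2:3]=[N+:6](C)[N-:8]C(C)=O`, N8 carries a negative formal charge and an acetyl group, N6 carries a positive formal charge and a methyl group, and C3 is a methylene end joined to N6 by a double bond. In `[CH:9]#[C:2]SC`, C2 of the triple bond bears a methylthio group through its sulfur atom, while C9, at the other end of that triple bond, bears one hydrogen. As drawn, from left to right, this step is a 1,3-dipolar cycloaddition of an azomethine imine to an alkyne. The reacting ends are C3 and N8 in the first molecule, and C2 and C9 in the second. The right-hand side is one molecule, `CS[C:2]1=[CH:9][CH2:3][N:6](C)[N:8]1C(C)=O`, built on a five-membered ring with two adjacent nitrogen atoms. Its N6 and N8 carry formal charges of zero. The new bond C3-C9 joins the methylene carbon to the hydrogen-bearing alkyne carbon. The new bond N8-C2 joins the acetyl-bearing nitrogen to the sulfur-bearing carbon. C3-N6 drops to a single bond, and C9-C2, triple on the left, is a double bond on the right.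

The geometries come from B3LYP-D3(BJ)/def2-SVP and stay the same at both levels; reaction energies are differences between the separate, relaxed molecules of the two sides; the comparison is of electronic energies in the gas phase. At B3LYP/def2-SVP this step's reaction energy is -54.6 kcal/mol; at B3LYP-D3(BJ)/def2-SVP it is -63.7 kcal/mol; the shift is -9.1 kcal/mol. In this class, with 137 steps counted, shifts run from -9.4 kcal/mol to -6.8 kcal/mol in eight cases of ten, with a median of -7.9 kcal/mol; this step, one of those counted, lies inside that span. Given a further step of the class, take 7.9 kcal/mol off the value at B3LYP/def2-SVP, and the result estimates that step's reaction energy at B3LYP-D3(BJ)/def2-SVP, usually to within 1.5 kcal/mol, that span's farthest reach from its median; it is the shift's spread that the margin measures: how near either level comes to the true value is another matter. For this step the rule yields -54.6 kcal/mol less 7.9 kcal/mol, that is -62.5 kcal/mol; the value computed at B3LYP-D3(BJ)/def2-SVP is -63.7 kcal/mol, a gap of 1.2 kcal/mol, inside the margin.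

How often such an estimate holds was counted on some computed cases of the class; for further cases it may hold less often.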